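The bonds to be made and broken can be read from the reaction as drawn: `C[C:3](=[O:1])[C:6](C1OCCO1)=[C:5]=[O:10].C[CH:7]=[O:8]>>C[C:3]1=[C:6](C2OCCO2)[C:5](=[O:10])[O:8][C@@H:7](C)[O:1]1`. As drawn, from left to right, this step is a [4+2] cycloaddition of an alpha-oxoketene with a carbonyl compound to a 1,3-dioxin-4-one. Two bonds form, O1-C7 and C5-O8, and no connection between two atoms is lost outright; the other changes lie in the bonds between atoms that stay joined. On the left stand two separate molecules. One is the alpha-oxoketene, an open chain in which the acetyl carbonyl, C3 with its oxygen O1, is attached through C6 to the ketene carbon C5. The other is acetaldehyde, whose carbonyl consists of C7 and O8. On the right stands a single molecule built on a six-membered ring of C3, C6, C5, O8, C7 and O1. O1-C3 drops to a single bond, and C6-C5 and C7-O8 each drop to a single bond as well. C3-C6 rises to a double bond, which lies inside the ring. At C3 sits a methyl group, and at C6 a five-membered dioxolane ring, attached through its acetal carbon. C7 carries a methyl group and a hydrogen, and it is drawn as a stereocentre of one configuration. The new bond C5-O8 makes C5 the carbonyl carbon of a cyclic ester. Geometries, harmonic frequencies and energies are all computed at B3LYP-D3(BJ)/def2-SVP in the gas phase; the two reaction energies told here are taken between the separate, relaxed molecules of the two sides, as the product side's energy less the reactant side's; the class is one in which two molecules become one; free energies are for ideal gases at 298.15 K, each species at 1 atm. This step's reaction energy is -34.6 kcal/mol in electronic energy and -15.7 kcal/mol in free energy: a correction of +18.9 kcal/mol. The entropy term alone comes to +15.0 kcal/mol: the product is one molecule where two moved and turned freely, and that motion is now vibration; zero-point energy and thermal enthalpy make up the other +3.9 kcal/mol of the correction. Taking every class together, over 22,021 computed steps in which two molecules become one, none larger than 28 non-hydrogen atoms, the correction has a median of +18.1 kcal/mol, and four in five lie between +16.1 kcal/mol and +19.7 kcal/mol; without a class to go by, the estimate is the electronic reaction energy plus 18.1 kcal/mol, give or take 2.0 kcal/mol. The margin is too narrow for some kinds of joining, though, whose correction is only about 15 kcal/mol. Narrowed to this class (473 counted steps) the median correction is +19.7 kcal/mol and four in five fall between +18.8 kcal/mol and +20.5 kcal/mol; this step's own correction lies inside that range. The class's rule gives a further step's reaction energy in free energy as its electronic reaction energy plus 19.7 kcal/mol, give or take 0.9 kcal/mol (how far that range reaches from its median); the margins told here describe the correction's spread, not the reaction energy's accuracy. For this step the count of molecules alone leads to -16.5 kcal/mol, the calculation to -15.7 kcal/mol: a gap of 0.8 kcal/mol, inside the count's margin of 2.0 kcal/mol. By the class's median, -34.6 kcal/mol plus 19.7 kcal/mol, the estimate for this step is -14.9 kcal/mol: a gap of 0.8 kcal/mol to the computed -15.7 kcal/mol, inside the class's margin of 0.9 kcal/mol; the two estimates are equally close.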